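The alkyne `[CH:3]#[C:4]CCC(=O)OC` ends in a triple bond between C3 and C4. C3 is the chain end and carries one hydrogen. C4 carries a methylene group, and a second methylene group links that one to the carbonyl carbon of a methyl ester, so the ester group is bonded to neither C3 nor C4. The partner `[BH:6]1OCCO1` is a five-membered ring of one boron, two oxygen and two carbon atoms. Its boron, B6, carries H6 and is bonded to both ring oxygens. Drawn with labels, the step is `COC(=O)CC[C:4]#[CH:3].C1CO[BH:6]O1>>COC(=O)CC/[CH:4]=[CH:3]/[B:6]1OCCO1`. Two bonds form and one breaks: C3-B6 and C4-H6 form, B6-H6 breaks. C3-C4, a triple bond on the left, is a double bond on the right, with B6 on C3 and the former H6 on C4. The step drawn here, read from left to right, is a hydroboration of an alkyne by a free monomeric borane, boron and hydrogen adding to one side over four centres.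

The saddle point and the minima on both sides were optimised at B3LYP-D3(BJ)/def2-SVP; each of the other five levels named below is a single point on those geometries. How high is this saddle point, and how far does the number differ from level to level? What does each change of level do to the barrier, and what reaction energy stands at each level? For all that comes next, the level is B3LYP-D3(BJ)/def2-SVP in the gas phase, the energies are given in electronic energy and a barrier is counted from the separated molecules, unless something else is named.

Two of the other levels share one basis set, and they come first. For the first of them, in electronic energy in the gas phase, the change from B3LYP-D3(BJ)/def2-SVP to B3LYP/6-31G(d)//B3LYP-D3(BJ)/def2-SVP raises the barrier, counted from the separated molecules, by 9.5 kcal/mol. For the second, in electronic energy in the gas phase, the change from B3LYP-D3(BJ)/def2-SVP to M06-2X/6-31G(d)//B3LYP-D3(BJ)/def2-SVP raises the barrier, counted from the separated molecules, by 1.8 kcal/mol. Two further levels use one functional with two different basis sets. For the one that shares its basis set with the geometry's own level, in electronic energy in the gas phase, the change from B3LYP-D3(BJ)/def2-SVP to ωB97X-D/def2-SVP//B3LYP-D3(BJ)/def2-SVP lowers the barrier, counted from the separated molecules, by 1.2 kcal/mol. For the other, in electronic energy in the gas phase, the change from B3LYP-D3(BJ)/def2-SVP to ωB97X-D/6-311+G(d,p)//B3LYP-D3(BJ)/def2-SVP raises the barrier, counted from the separated molecules, by 3.2 kcal/mol. One level remains, with a functional and a basis set of its own. Here, in electronic energy in the gas phase, the change from B3LYP-D3(BJ)/def2-SVP to PBE0-D3(BJ)/def2-TZVP//B3LYP-D3(BJ)/def2-SVP moves the barrier, counted from the separated molecules, by 0.7 kcal/mol: the two values count as about the same.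

Now the barriers themselves, in the same order. The shifts start from a barrier of 30.0 kcal/mol above the separated molecules, in electronic energy at B3LYP-D3(BJ)/def2-SVP in the gas phase. The pair with the shared basis set stands at a barrier of 39.5 kcal/mol above the separated molecules, in electronic energy at B3LYP/6-31G(d)//B3LYP-D3(BJ)/def2-SVP in the gas phase and a barrier of 31.8 kcal/mol above the separated molecules, in electronic energy at M06-2X/6-31G(d)//B3LYP-D3(BJ)/def2-SVP in the gas phase. The pair with the shared functional comes to a barrier of 28.8 kcal/mol above the separated molecules, in electronic energy at ωB97X-D/def2-SVP//B3LYP-D3(BJ)/def2-SVP in the gas phase and a barrier of 33.2 kcal/mol above the separated molecules, in electronic energy at ωB97X-D/6-311+G(d,p)//B3LYP-D3(BJ)/def2-SVP in the gas phase. The remaining level gives a barrier of 29.3 kcal/mol above the separated molecules, in electronic energy at PBE0-D3(BJ)/def2-TZVP//B3LYP-D3(BJ)/def2-SVP in the gas phase.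

The two sides of the step also differ in energy, and that difference is a question of its own. The geometry's own level gives a -53.3 kcal/mol reaction energy between the separate, relaxed molecules of the two sides, in electronic energy at B3LYP-D3(BJ)/def2-SVP in the gas phase. The pair with the shared basis set gives a -47.6 kcal/mol reaction energy between the separate, relaxed molecules of the two sides, in electronic energy at B3LYP/6-31G(d)//B3LYP-D3(BJ)/def2-SVP in the gas phase and a -50.8 kcal/mol reaction energy between the separate, relaxed molecules of the two sides, in electronic energy at M06-2X/6-31G(d)//B3LYP-D3(BJ)/def2-SVP in the gas phase. The pair with the shared functional gives a -54.7 kcal/mol reaction energy between the separate, relaxed molecules of the two sides, in electronic energy at ωB97X-D/def2-SVP//B3LYP-D3(BJ)/def2-SVP in the gas phase and a -50.8 kcal/mol reaction energy between the separate, relaxed molecules of the two sides, in electronic energy at ωB97X-D/6-311+G(d,p)//B3LYP-D3(BJ)/def2-SVP in the gas phase. The remaining level gives a -53.1 kcal/mol reaction energy between the separate, relaxed molecules of the two sides, in electronic energy at PBE0-D3(BJ)/def2-TZVP//B3LYP-D3(BJ)/def2-SVP in the gas phase.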